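What does the transition state of `[CH2:3]=[N+:9]=[N-:6].C[Si](C)(C)C[C:1]#[CH:7]>>C[Si](C)(C)C[C:1]1=[CH:7][N:6]=[N:9][CH2:3]1` look like, and how high is its barrier?

The forecaster reasoned from the structures alone that C3 should be the nucleophilic end of the diazo group and should lead the bond formation. The step drawn here, read from left to right, is a 1,3-dipolar cycloaddition of a diazo compound to an alkyne. To keep the names straight, partner A is `[CH2:3]=[N+:9]=[N-:6]`, which bears C3, N6 and N9, and partner B is `[CH:7]#[C:1]C[Si](C)(C)C`, which bears C1 and C7.

Read the drawing with me. C3 is joined to N9, and N9 is joined to N6. C1 and C7 share the triple bond, and C1 carries the silylmethyl group. Two new bonds form, C3-C1 and N6-C7, and the product is a ring of five atoms. In that drawn product C3-N9 drops to a single bond and C1-C7 is a double bond.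

Now back to the forecast. The forecaster expected C3-C1 to be clearly shorter than N6-C7 at the transition state. It judged that placing C3 on the substituted carbon C1 would be the less natural orientation, and it expected a barrier a little above that of the parent reaction with a bare alkyne. It reasoned that the silicon of the silylmethyl group could donate electron density toward C1 and offset part of that penalty. The forecaster assumed that the step would not be strongly exothermic in the transition region, and it judged that both ring-forming bonds would still be long there; it concluded that the transition state would be central. The forecaster then inferred a value for the barrier and a length for each forming bond, with N6-C7 the longer of the two.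

Now to the calculation. The path has a single stage. Take the two forming bonds at the saddle point. The optimised structure has a C3-C1 distance of 2.24 Å at the transition state. The forecast of 2.25 Å for C3-C1 is 0.01 Å longer than the calculated value and counts as a hit. The partner bond in the new ring has an N6-C7 distance of 2.32 Å. The forecast of 2.45 Å for N6-C7 is 0.13 Å longer than the calculated value and counts as a hit. For scale, the path ends with a C3-C1 distance of 1.50 Å at the product end of the path and an N6-C7 distance of 1.42 Å.

By bond order is meant the Wiberg bond order in the IAO basis, by charge the IAO charge, at B3LYP-D3(BJ)/def2-SVP. With that settled, ask how far the bonds have come. The bond order of C3-C1 at the transition state, 0.31, and that of N6-C7, 0.26, are about the same. Inside the two partners, the calculation has a C3-N9 bond order of 1.32 at the transition state, a C1-C7 bond order of 2.54 and an N9-N6 bond order of 2.29. C3-C1 has made 30% of its change in bond order, and N6-C7 has made 23% of its change in bond order. The two forming bonds have made 27% of their change in bond order on average. The blind forecast that the transition state would be central does not hold: this is an early transition state.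

Now the energies. Here the level is PBE0-D3(BJ)/def2-TZVP//B3LYP-D3(BJ)/def2-SVP in the gas phase, energies are told in enthalpy and a barrier is measured from the complex of the two partners, save where something else is named. The step as a whole comes with a reaction energy of -53.4 kcal/mol at PBE0-D3(BJ)/def2-TZVP//B3LYP-D3(BJ)/def2-SVP in the gas phase, in enthalpy, between the minima at the two ends of the path. At this level the step is more exothermic than the forecaster assumed. To see what the climb is made of, split it into distortion and interaction: the 17.6 kcal/mol of electronic energy to distort partner A, the 10.5 kcal/mol of electronic energy to distort partner B and the electronic interaction energy of -12.7 kcal/mol between them add up to the barrier of 15.4 kcal/mol in electronic energy above the separated molecules at B3LYP-D3(BJ)/def2-SVP in the gas phase. Of the two partners, the electronic distortion energy of partner B at B3LYP-D3(BJ)/def2-SVP in the gas phase, 10.5 kcal/mol, is smaller than that of partner A, 17.6 kcal/mol. The height you asked about is a 19.5 kcal/mol barrier at PBE0-D3(BJ)/def2-TZVP//B3LYP-D3(BJ)/def2-SVP in the gas phase, in enthalpy, above the complex of the two partners. The blind forecast of 17.0 kcal/mol for the barrier in enthalpy above the complex of the two partners at PBE0-D3(BJ)/def2-TZVP//B3LYP-D3(BJ)/def2-SVP in the gas phase lies 2.5 kcal/mol under the calculated value.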